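The forecaster thought first of a ring closure: a chain of four carbons whose two ends would meet. The open compound is `C/C=C(/O)C(O)=C(N)N`, and with labels on the reacting atoms the step is `C/[CH:5]=[C:7](/O)[C:4](O)=[C:3](N)N>>C[C@@H:5]1[C:3](N)(N)[C:4](O)=[C:7]1O`. C5 bears a methyl group, C7 and C4 each bear a hydroxyl group, and C3 bears two amino groups. The chain runs from C5 through C7 and C4 to C3, and the ring that closes has four atoms.

Which bonds change? In the drawn structures C3-C5 forms. C4-C3 drops to a single bond, C7-C5 drops to a single bond as well, and C4-C7 rises to a double bond. Nothing is broken outright.

How high should the climb be? The forecaster reasoned that the two amino groups on one terminus would polarize the closing bond. It reasoned that such polarization should soften the climb. The forecaster argued on the other side that closing a ring of four atoms would be costly, and that some conjugation of the chain would be given up. It expected a product of higher energy than the open chain, and it expected a barrier that would stay below that of an unsubstituted diene.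

Where should the transition state lie on the path? The forecaster reasoned that a climb to a product of higher energy should push the transition state toward the product. It thought that the stabilization retained in the pi system would hold this back, so it expected a central transition state. The forecaster pictured the termini already turning toward each other, with a distance between them that would be usual for closures of this type.

What does the geometry look like? The calculation gives C3-C5 measuring 2.24 Å at the transition state, and the same contact ends as C3-C5 measuring 1.60 Å at the product end of the path. The saddle point has a single imaginary frequency of 350i cm-1. On the course of the changes, along the path the bonds change in one stage.

How far have the bonds changed there? A word on definitions comes in at this point: bond orders are Wiberg bond orders in the IAO basis and charges are IAO charges, at B3LYP-D3(BJ)/def2-SVP. The calculation gives C3-C5 with a bond order of 0.43 at the transition state, and C3-C5 has made 45% of its change in bond order. Around the ring it finds C4-C3 with a bond order of 1.11, C4-C7 with a bond order of 1.51 and C7-C5 with a bond order of 1.22.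

Do the two termini carry charge? The calculation gives C3 with a charge of 0.22 e at the reactant end of the path and C5 with a charge of -0.24 e. At the saddle point it gives C3 with a charge of 0.24 e at the transition state and C5 with a charge of -0.24 e.

How high is the climb? On the energies, what follows is electronic energy at ωB97M-V/def2-TZVP on geometries from B3LYP-D3(BJ)/def2-SVP in the gas phase wherever nothing else is named, with each barrier counted from the minimum at the reactant end of the path. The calculation gives a 44.6 kcal/mol barrier in electronic energy above the minimum at the reactant end of the path at ωB97M-V/def2-TZVP//B3LYP-D3(BJ)/def2-SVP in the gas phase. For the step from end to end it gives a reaction energy of 14.7 kcal/mol in electronic energy between the minima at the two ends of the path at ωB97M-V/def2-TZVP//B3LYP-D3(BJ)/def2-SVP in the gas phase. With the other functionals set beside it, on this one geometry the barrier in electronic energy above the minimum at the reactant end of the path in the gas phase comes to 43.6 kcal/mol at B3LYP-D3(BJ)/def2-SVP, 46.4 kcal/mol at M06-2X/def2-TZVP and 44.6 kcal/mol at ωB97M-V/def2-TZVP.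

Now the verdicts, one item at a time. On the closing distance: the blind forecast of 2.15 Å for C3-C5 at the transition state came out 0.09 Å too short, which counts as a hit. On the place of the transition state along the path: the blind forecast that the transition state would be central holds: this is a central transition state. On the barrier: the blind forecast of 36.0 kcal/mol for the barrier in electronic energy above the minimum at the reactant end of the path at ωB97M-V/def2-TZVP//B3LYP-D3(BJ)/def2-SVP in the gas phase came out 8.6 kcal/mol too low.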